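`C[C:9](C)(/[CH:5]=[CH:3]/C1CCCC1)[S:8][C:6]#[N:7]>>C[C:9](C)=[CH:5][C@H:3](C1CCCC1)[N:7]=[C:6]=[S:8]`

`C[C:9](C)(/[CH:5]=[CH:3]/c1c(F)c(F)c(F)c(F)c1F)[S:8][C:6]#[N:7]>>C[C:9](C)=[CH:5][C@@H:3](c1c(F)c(F)c(F)c(F)c1F)[N:7]=[C:6]=[S:8]`

Taken from left to right as drawn, each of the two reactions is a [3,3]-sigmatropic rearrangement of an allylic cyanate or thiocyanate to an isocyanate or isothiocyanate.

A single group separates the two structures: the cyclopentyl member bears a cyclopentyl ring on C3, the pentafluorophenyl member a pentafluorophenyl ring on C3. On the left-hand side of each reaction stands an allylic thiocyanate. There C9 carries two methyl groups, the sulfur atom S8 and the alkene carbon C5; S8 is bonded to the cyano group, whose carbon is C6 and whose nitrogen is N7; and C5 is joined by a double bond to C3. On the right-hand side of each reaction stands an isothiocyanate, with the chain N7, C6, S8 attached to C3 through nitrogen. In both members N7-C3 forms and S8-C9 breaks. C6-S8 rises to a double bond, and the triple bond N7-C6 becomes a double bond. C9-C5 rises to a double bond, and C5-C3 drops to a single bond. The changed group sits directly on C3 on both sides, an atom whose bonds change. On the left-hand side C3 is an alkene carbon with one hydrogen; on the right-hand side it is a saturated carbon that carries one hydrogen, N7 and C5 beside the group.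

A reaction energy is, for both members, the difference between the reactant and the product, each at its lowest located minimum, left-hand side subtracted from right-hand side; the four numbers rest on the structures optimised at B3LYP-D3(BJ)/def2-SVP, on which the harmonic frequencies are computed at the same level; the reaction energies compared come from the single level B3LYP-D3(BJ)/def2-SVP, for the gas phase; reaction energies are ranked with their signs, the more negative being the lower, and not ranked at 1.0 kcal/mol or less apart; free energy is meant at 298.15 K, with each molecule as an ideal gas at 1 atm.

For the reaction energy in electronic energy the calculation returns -12.4 kcal/mol for the cyclopentyl member and -7.3 kcal/mol for the pentafluorophenyl member: a difference of 5.1 kcal/mol, and the cyclopentyl member lies lower.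

In free energy, -12.1 kcal/mol is computed as the reaction energy of the cyclopentyl member, -8.0 kcal/mol as that of the pentafluorophenyl member: a difference of 4.1 kcal/mol, and the cyclopentyl member lies lower.

The difference, the pentafluorophenyl member's reaction energy less the cyclopentyl member's, is itself a reaction energy: that of a formal exchange, the pentafluorophenyl member's reaction run forwards and the cyclopentyl member's run backwards.

From electronic energy to free energy, +0.3 kcal/mol is the shift of the cyclopentyl member's reaction energy and -0.7 kcal/mol that of the pentafluorophenyl member's; the difference reads +5.1 kcal/mol in electronic energy and +4.1 kcal/mol in free energy and so changes by 1.0 kcal/mol.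

In this class, where 211 pairs of 154 reactions are counted, 0.7 kcal/mol is the median size of a difference's change, 0.6 kcal/mol that of a reaction energy's shift; in eight pairs out of ten the change is 1.3 kcal/mol or less; a lower member can be named in electronic energy in 152 pairs: in free energy the same member is lower in 122, the other in none, and the call is too close in 30; this pair was itself counted for the class.

If a further pair from the class is to be judged, estimate the difference in free energy by the one in electronic energy; eight times out of ten the two lie within 1.3 kcal/mol; in 122 of the 152 ranked pairs the lower member stays the same; single reaction energies are shifted no more than differences in this class: 0.6 kcal/mol against 0.7 kcal/mol in the median; the counts compare one setting with the other and give no verdict on the harmonic treatment.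

In this pair the difference changes by 1.0 kcal/mol, within the rule's 1.3 kcal/mol; in electronic energy as in free energy, the lower reaction energy belongs to the cyclopentyl member.

How often such an estimate holds was counted on some computed cases of the class; for further cases it may hold less often.

With the geometries unchanged, a better level, ωB97M-V/def2-TZVP, gives electronic reaction energies of -5.0 kcal/mol for the cyclopentyl member and -0.8 kcal/mol for the pentafluorophenyl member.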